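In `[NH:5]=[NH:9].C[N:8]=[CH2:1]>>C[NH:8][CH3:1].[N:5]#[N:9]` the imine nitrogen N8 carries a methyl group, C1 is a plain methylene end, and the other partner has one hydrogen on each nitrogen: H5 on N5 and H9 on N9. N5 and N9 carry nothing beyond those hydrogens. As drawn, from left to right, this step is a transfer of two hydrogens from cis-diimide to an imine.

Reading the drawing, H5 goes from N5 to C1, and H9 goes from N9 to N8. So H5-C1 and H9-N8 form, and H5-N5 and N9-H9 break. In the drawing C1-N8 drops to a single bond and N5-N9 rises to a triple bond, which leaves dinitrogen as the second product.

The forecaster pictured both hydrogens moving in one event, with no intermediate. The forecaster reasoned that H9 would travel like a proton to the basic N8, and that H5 would travel like a hydride to the electrophilic C1. The methyl group on N8 was thought to strengthen that basicity. The forecaster concluded that N9-H9 should change before H5-N5. The stability of dinitrogen should make the step strongly downhill. The forecaster argued that breaking two nitrogen-hydrogen bonds should keep the transition state from sitting early, and that it would be central. The forecaster guessed the barrier from the unactivated double bond, with an allowance for counting from the complex of the two partners.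

Bond orders are Wiberg bond orders in the IAO basis. Barriers are counted from the complex of the two partners; unless something else is named they are given in electronic energy, in the gas phase, at B3LYP-D3(BJ)/def2-SVP.

Watch the four bonds to H5 and H9: 1% into the stretch of the path in which the bonds change, the electronic energy at B3LYP-D3(BJ)/def2-SVP in the gas phase stands at 0.6 kcal/mol above the complex of the two partners; H5-C1 is 1.95 Å long (bond order 0.08), H9-N8 is 1.73 Å long (0.13), H5-N5 is 1.08 Å long (0.83), N9-H9 is 1.08 Å long (0.79).

Where does the transition state lie? The transition state comes at 34% of the stretch of the path in which the bonds change. On its position, the blind forecast that the transition state would be central does not hold: judged by how far the bond changes have come, the transition state is early.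

How high is the climb to the transition state? The calculation gives a 1.6 kcal/mol barrier in electronic energy above the complex of the two partners at B3LYP-D3(BJ)/def2-SVP in the gas phase. Beside it stands a 6.8 kcal/mol barrier in electronic energy above the complex of the two partners at ωB97M-V/def2-TZVP//B3LYP-D3(BJ)/def2-SVP in the gas phase. The blind forecast of 22.0 kcal/mol for the barrier in electronic energy above the complex of the two partners at B3LYP-D3(BJ)/def2-SVP in the gas phase was 20.4 kcal/mol too high.

Which of N9-H9 and H5-N5 changes first? The blind forecast that N9-H9 would change before H5-N5 along the path stays open: the calculation does not settle it. At the transition state, N9-H9 and H5-N5 are about equally far along. Over the whole stretch, N9-H9 reaches half of its change at 47% of the stretch of the path in which the bonds change, and H5-N5 reaches half of its change at 52% of that stretch. Turning to the shape of the path, the blind forecast that the path would run in one stage holds: along the path the bonds change in one stage.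

Now look at C1 and N8, the atoms receiving H5 and H9: 74% into the stretch of the path in which the bonds change, the electronic energy at B3LYP-D3(BJ)/def2-SVP in the gas phase stands at 42.4 kcal/mol below the complex of the two partners; H5-C1 is 1.12 Å long (bond order 0.84), H9-N8 is 1.02 Å long (0.81), H5-N5 is 1.68 Å long (0.11), N9-H9 is 1.63 Å long (0.11).

At 74% of that stretch the path is not yet at its end: the energy there lies 25.3 kcal/mol above the minimum at the product end of the path. The calculation gives a reaction energy in electronic energy between the minima at the two ends of the path at B3LYP-D3(BJ)/def2-SVP in the gas phase that comes to -67.7 kcal/mol.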